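`CC(C)(C)[CH2:9][CH2:7][O:2][C:1](C(F)(F)F)=[O:5]`

Start with the groups you can read off the drawing: a tert-butyl group on C9, two hydrogens on C9 as well, one of them named H9; next door C7, a methylene carbon bearing the ester oxygen O2; and beyond O2 the carbonyl carbon C1, which carries the trifluoromethyl group and the double-bonded oxygen O5. Here is the step as drawn: `CC(C)(C)[CH2:9][CH2:7][O:2][C:1](C(F)(F)F)=[O:5]>>CC(C)(C)[CH:9]=[CH2:7].FC(F)(F)[C:1](=[O:2])[OH:5]`. As drawn, from left to right, this step is an ester pyrolysis (syn elimination of an acid from a carboxylic or carbonic ester).

What do you have on the left? One neutral molecule, an ester of trifluoroacetic acid, whose alcohol part is a carbon chain running from O2 through C7 and C9 to the quaternary carbon of the tert-butyl group. Which atoms react? Six of them: H9, C9, C7, O2, C1 and O5. At the saddle point these reacting atoms form a ring of six atoms. The tert-butyl group stays on C9 and the trifluoromethyl group stays on C1 from left to right.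

Which bonds break? Two: H9-C9 and C7-O2. The ester is thereby cut into two molecules. What is new on the carbon side? C9-C7 rises to a double bond, with C9 bearing the tert-butyl group and one hydrogen and C7 bearing two hydrogens. And on the acid side? H9-O5 forms, O2-C1 rises to a double bond and C1-O5 drops to a single bond, so O2 is now the carbonyl oxygen and O5 the hydroxyl oxygen of trifluoroacetic acid.

Gas phase, electronic energies, barriers from the reactant at its lowest located minimum; the geometries come from B3LYP-D3(BJ)/def2-SVP. The barrier of this step: 51.9 kcal/mol at M06-2X/def2-TZVP; 49.5 kcal/mol at ωB97M-V/def2-TZVP; the move, -2.4 kcal/mol. That move has a median of -2.4 kcal/mol in its class (95 steps computed alike) and runs from -2.8 kcal/mol to -1.7 kcal/mol in eight of ten: this step lies inside that span. A next step of this class computed alike: its barrier at M06-2X/def2-TZVP plus the class's median, give or take 0.7 kcal/mol, is what to expect at ωB97M-V/def2-TZVP: it held in eight of ten or more of these steps. For this step the sum is 49.5 kcal/mol and the barrier at ωB97M-V/def2-TZVP 49.5 kcal/mol: 0.0 kcal/mol apart, within the allowance; taken as it is, the barrier at M06-2X/def2-TZVP misses that at ωB97M-V/def2-TZVP by 2.4 kcal/mol; this step is one of the 95 steps counted.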